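`COC(=O)[C@H:7]1[CH2:6][C@@H:10]2[CH:3]=[CH:2][C@H:1]1[CH:5]=[CH:8]2`

Let us start with what sits where on the board. The ester group sits on C7, and C7 carries one hydrogen. C7 is bonded to the methylene carbon C6 and to the bridgehead C1. C6 is bonded in turn to the other bridgehead, C10. Two further bridges join C1 and C10. One bridge is the double bond C2-C3, with C2 bonded to C1 and C3 bonded to C10. The other bridge is the double bond C5-C8, with C5 bonded to C1 and C8 bonded to C10. So each bridgehead carries a ring carbon of each alkene, and one carbon of the saturated bridge. Only one of the two saturated carbons, C7, has a substituent.

We write the step as drawn: `COC(=O)[C@H:7]1[CH2:6][C@@H:10]2[CH:3]=[CH:2][C@H:1]1[CH:5]=[CH:8]2>>COC(=O)[CH:7]=[CH2:6].[cH:10]1[cH:3][cH:2][cH:1][cH:5][cH:8]1`.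

The step drawn here, read from left to right, is a retro-Diels-Alder loss of an alkene from a bicyclooctadiene to an arene.

Reading the two sides against each other, we see that two bonds break, C1-C7 and C10-C6. C7-C6 rises to a double bond, and the ester group stays on C7. The six carbons C1, C2, C3, C10, C8 and C5 remain as the ring of benzene.

What would someone with only these structures anticipate? From the structures one would expect a strong pull toward the products. The forecaster reasoned that the remaining ring would gain a delocalized six-electron system, and that the new C7-C6 double bond would be conjugated with the ester group. It judged the transition state central, since two sigma bonds would have to stretch before that gain could be felt.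

The forecaster expected the ester group to make the two breaking bonds inequivalent. It reasoned that stretching C1-C7 would put radical or partial charge character on C7, where the carbonyl could stabilize it. Stretching C10-C6 would leave an unstabilized methylene, so C1-C7 should change before C10-C6. The forecaster reasoned that both bonds would still lengthen in one concerted event, and that no intermediate would appear on a path of one stage. The forecaster thought that giving benzene would ease the barrier compared with giving a simple diene, and it expected the ester group to ease it further.

Now we walk the path from the reactant end. To do that we need a convention: the level is B3LYP-D3(BJ)/def2-SVP in the gas phase and the energies are given in electronic energy, unless something else is named; a barrier is counted from the minimum at the reactant end of the path. For the bonds we add a second one: bond orders are Wiberg bond orders in the IAO basis.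

Where do the atoms stand near the reactant end of the path? 4% into the stretch of the path in which the bonds change, the electronic energy at B3LYP-D3(BJ)/def2-SVP in the gas phase stands at 5.7 kcal/mol above the minimum at the reactant end of the path; C10-C6 is 1.61 Å long (bond order 0.92), C1-C7 is 1.78 Å long (0.82).

Next we look at the same two bonds at the crest. Where on the stretch does that crest lie? The transition state comes at 45% of the stretch of the path in which the bonds change. On the board we write the molecule at that spot: 45% into the stretch of the path in which the bonds change, the electronic energy at B3LYP-D3(BJ)/def2-SVP in the gas phase stands at 22.6 kcal/mol above the minimum at the reactant end of the path; C10-C6 is 1.94 Å long (bond order 0.56), C1-C7 is 2.24 Å long (0.38).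

How high is the crest? The calculation finds a barrier in electronic energy above the minimum at the reactant end of the path at B3LYP-D3(BJ)/def2-SVP in the gas phase that comes to 22.6 kcal/mol. Right beside it we write a barrier in electronic energy above the minimum at the reactant end of the path at ωB97M-V/def2-TZVP//B3LYP-D3(BJ)/def2-SVP in the gas phase that comes to 30.0 kcal/mol.

Now the height once more. The blind forecast of 33.0 kcal/mol for the barrier in electronic energy above the minimum at the reactant end of the path at B3LYP-D3(BJ)/def2-SVP in the gas phase was 10.4 kcal/mol too high.

As for the place of the crest, the blind forecast that the transition state would be central holds: judged by how far the bond changes have come, the transition state is central.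

The forecast that the path would run in one stage holds: the path has a single stage.

Do the two breaking bonds change together or one after the other? We put one mark on the path for each bond. C1-C7 reaches half of its change at 38% of the stretch of the path in which the bonds change. For the other bond the mark goes here: C10-C6 reaches half of its change at 50% of that stretch.

We turn to the saddle point once more. At the transition state, C1-C7 is further along than C10-C6.

What of the sequence? The blind forecast that C1-C7 would change before C10-C6 along the path has the numbers leaning its way: they put C1-C7 ahead, though not by enough on every measure for a firm call.

We go over the crest and read the two breaking bonds again on the far side. 95% into the stretch of the path in which the bonds change, the electronic energy at B3LYP-D3(BJ)/def2-SVP in the gas phase stands at 1.3 kcal/mol above the minimum at the reactant end of the path; C10-C6 is 2.51 Å long (bond order 0.08), C1-C7 is 2.69 Å long (0.04).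

At 95% of that stretch the path is not yet at its end: the energy there lies 13.0 kcal/mol above the minimum at the product end of the path.

The calculation gives a reaction energy in electronic energy between the minima at the two ends of the path at B3LYP-D3(BJ)/def2-SVP in the gas phase that comes to -11.7 kcal/mol.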